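The forecaster could see the two structures, the bonds that change, the level and the medium; it could see no number of the calculation. The reaction as drawn is `C[C:8](C)=[N+:6]=[N-:9].Clc1ccccc1C[C:3]#[CH:7]>>C[C:8]1(C)[N:6]=[N:9][C:3](Cc2ccccc2Cl)=[CH:7]1`. As drawn, from left to right, this step is a 1,3-dipolar cycloaddition of a diazo compound to an alkyne. Partner A is `C[C:8](C)=[N+:6]=[N-:9]`, which bears N6, C8 and N9, and partner B is `[CH:7]#[C:3]Cc1ccccc1Cl`, which bears C3 and C7.

What can be read off these drawings? C8 carries two methyl groups, N6 stands between C8 and N9, and N9 is the terminal nitrogen. C7 is the terminal carbon of the alkyne, and C3 carries the methylene group that links the alkyne to the chlorinated benzene ring. Two bonds form, C8-C7 and N9-C3. As drawn, C8-N6 drops to a single bond and C7-C3 goes from triple to double. The new ring of the product holds five atoms: C8, N6, N9, C3 and C7.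

What should the step look like from the structures alone? The forecaster expected the barrier to come from two costs. The orbital gap should be wide for this unactivated alkyne, and the alkyne would have to bend at both ends. The forecaster reasoned that the two methyl groups on C8 would loosen the C8-C7 contact. It expected N9-C3 to be the longer contact, since the nitrogen-carbon bond of the product should be short to begin with and C3 would carry the substituent. The forecaster concluded that both forming bonds would still be long and that the alkyne would be only partly bent. It judged that the transition state would be central.

How long are the two forming bonds on the way to the ring? The optimised product has C8-C7 measuring 1.50 Å at the product end of the path and N9-C3 measuring 1.44 Å. The transition state, the point of interest here, has C8-C7 measuring 2.25 Å at the transition state. The forecast of 2.25 Å for C8-C7 turned out exactly right, which counts as a hit. The second contact comes to N9-C3 measuring 2.39 Å. The forecast of 2.55 Å for N9-C3 turned out 0.16 Å too long.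

How far have the bonds come at that point? Lengths alone leave this open, and bond orders are the second measure. By bond order is meant the Wiberg bond order in the IAO basis, by charge the IAO charge, at B3LYP-D3(BJ)/def2-SVP. The two new contacts carry a C8-C7 bond order of 0.28 at the transition state and an N9-C3 bond order of 0.22. The bonds already present in the partners stand at a C8-N6 bond order of 1.29, a C7-C3 bond order of 2.59 and an N6-N9 bond order of 2.27. Expressed as progress, C8-C7 has made 28% of its change in bond order, and N9-C3 has made 20% of its change in bond order. On average the two forming bonds stand at 24% of their change in bond order, and the calculation assigns the pair a synchronicity of 0.84 at the transition state. The blind forecast that the transition state would be central does not hold: this is an early transition state.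

Does charge pass between the partners on the way up? Partner A has given up 0.11 e of charge at the transition state, and partner B has taken up 0.11 e of charge at the transition state. Within partner A, C8 shows -0.06 e on C8 at the reactant end of the path and 0.04 e on C8 at the transition state. Its terminal nitrogen N9 shows -0.20 e on N9 at the reactant end of the path and -0.14 e on N9 at the transition state.

What remains is the energy of the step. Here the level is ωB97M-V/def2-TZVP//B3LYP-D3(BJ)/def2-SVP in the gas phase, energies are told in electronic energy and a barrier is measured from the complex of the two partners, save where something else is named. Across the whole path, the calculation arrives at a -56.1 kcal/mol reaction energy at ωB97M-V/def2-TZVP//B3LYP-D3(BJ)/def2-SVP in the gas phase, in electronic energy, between the minima at the two ends of the path.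

What does it cost to bring the partners into their transition-state shapes? The electronic distortion energy of partner B at B3LYP-D3(BJ)/def2-SVP in the gas phase, 9.4 kcal/mol, is smaller than that of partner A, 14.9 kcal/mol. Against these costs stands an electronic interaction energy of -14.6 kcal/mol between the two distorted partners at the transition state at B3LYP-D3(BJ)/def2-SVP in the gas phase.

How high is the climb, then? Starting from the separated molecules, the geometry level yields a barrier of 9.6 kcal/mol at B3LYP-D3(BJ)/def2-SVP in the gas phase, in electronic energy, above the separated molecules. Starting from the complex, the step comes out with a barrier of 17.5 kcal/mol at ωB97M-V/def2-TZVP//B3LYP-D3(BJ)/def2-SVP in the gas phase, in electronic energy, above the complex of the two partners. The blind forecast of 19.5 kcal/mol for the barrier in electronic energy above the complex of the two partners at ωB97M-V/def2-TZVP//B3LYP-D3(BJ)/def2-SVP in the gas phase turned out 2.0 kcal/mol too high, which counts as a hit.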